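Let us put the step on the board: `C[N+:2](=[CH2:4])[CH2-:5].C[C:9]#[C:8]c1ccccn1>>C[N:2]1[CH2:4][C:9](C)=[C:8](c2ccccn2)[CH2:5]1`.

The forecaster thought first of the methylene ends C4 and C5 and judged them alike.

As drawn, from left to right, this step is a 1,3-dipolar cycloaddition of an azomethine ylide to an alkyne.

To fix our names, partner A is `[CH2:4]=[N+:2]([CH2-:5])C`, which bears N2, C4 and C5, and partner B is `C[C:9]#[C:8]c1ccccn1`, which bears C8 and C9.

We can read the rest off the drawing. N2 carries a methyl group, C9 carries another, and C8 carries the pyridyl group. Bonds C4-C9 and C5-C8 form, and a ring of five atoms closes. C9-C8 is a double bond in that ring, and N2-C4 drops from a double to a single bond.

Now we follow the forecaster, who has only these structures to go on. The forecaster reasoned that any difference between the two new bonds should come from partner B alone. It reasoned that the pyridyl group should pull down the empty orbital of partner B and concentrate it on the remote carbon C9. The forecaster pictured the filled orbital of an electron-rich partner A feeding that empty orbital. The bond to C9 should therefore be the more advanced one, and C5-C8 should stay noticeably longer. The pyridyl group was also expected to delay approach at C8.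

Next comes the position of the saddle point. Partner A should be a very reactive dipole, and the addition should be strongly exothermic. The forecaster concluded that the transition state should come early on the path.

For the barrier, the forecaster argued that partner B would be only moderately activated. An internal triple bond with one aryl group and one methyl group should raise the barrier. The forecaster assumed that the functional used for the energies would also lean toward higher barriers.

We turn now to the calculation. The path runs in one stage.

Let us begin at the saddle point, where the optimised structure has a C4-C9 distance of 2.38 Å at the transition state.

The forecast of 2.25 Å for C4-C9 came out 0.13 Å too short, which counts as a hit.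

The other new bond stands at a C5-C8 distance of 2.64 Å.

The forecast of 2.42 Å for C5-C8 came out 0.22 Å too short.

For scale, the finished ring has a C4-C9 distance of 1.51 Å at the product end of the path and a C5-C8 distance of 1.51 Å.

How far have the bonds come? By bond order is meant the Wiberg bond order in the IAO basis, by charge the IAO charge, at B3LYP-D3(BJ)/def2-SVP.

The new bonds carry a bond order of 0.24 for C4-C9 at the transition state and a bond order of 0.14 for C5-C8, and the bonds the partners brought along carry a bond order of 1.31 for C4-N2, a bond order of 1.40 for N2-C5 and a bond order of 2.51 for C9-C8.

Along the way to the product, C4-C9 has covered 23% of the way to its product bond order, and C5-C8 has covered 14% of the way to its product bond order.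

On average the two forming bonds stand at 18% of their change in bond order, and the calculation gives a synchronicity of 0.75 at the transition state.

The blind forecast that the transition state would be early holds: the saddle point is early.

Let us look at the frontier orbitals of the two partners next.

The gap from the HOMO of partner A to the LUMO of partner B at B3LYP-D3(BJ)/def2-SVP, 3.0 eV, is smaller than the gap from the HOMO of partner B to the LUMO of partner A at B3LYP-D3(BJ)/def2-SVP, 6.5 eV.

Turning to charge, partner A has given up 0.20 e of charge at the transition state, and partner B has taken up 0.20 e of charge at the transition state.

What does it cost to bring the partners into this geometry? We need the setting for our energies first.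

The setting, unless another is named: electronic energy with zero-point energy, M06-2X/def2-TZVP//B3LYP-D3(BJ)/def2-SVP, the gas phase, with a barrier measured from the complex of the two partners.

We start with the deformation of each partner: the electronic distortion energy of partner B at B3LYP-D3(BJ)/def2-SVP in the gas phase, 6.5 kcal/mol, is larger than that of partner A, 4.5 kcal/mol.

Against that cost stands an electronic interaction energy of -15.7 kcal/mol between the two distorted partners at the transition state at B3LYP-D3(BJ)/def2-SVP in the gas phase.

For the step as a whole, the calculation gives a reaction energy of -72.5 kcal/mol in electronic energy with zero-point energy between the minima at the two ends of the path at M06-2X/def2-TZVP//B3LYP-D3(BJ)/def2-SVP in the gas phase.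

That leaves the climb itself, where we arrive at a barrier of 6.3 kcal/mol in electronic energy with zero-point energy above the complex of the two partners at M06-2X/def2-TZVP//B3LYP-D3(BJ)/def2-SVP in the gas phase.

The blind forecast of 12.0 kcal/mol for the barrier in electronic energy with zero-point energy above the complex of the two partners at M06-2X/def2-TZVP//B3LYP-D3(BJ)/def2-SVP in the gas phase came out 5.7 kcal/mol too high.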